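Two molecules stand on the left, and the groups beside their reacting carbons can be read straight off the drawing: `O=c1o[cH:1][cH:7][cH:5][cH:6]1.Fc1c(F)c(F)c([CH:8]=[CH2:9])c(F)c1F>>O=C1O[C@H:1]2[CH:7]=[CH:5][C@@H:6]1[CH2:9][C@H:8]2c1c(F)c(F)c(F)c(F)c1F`. The step drawn here, read from left to right, is a Diels-Alder reaction of a 2-pyrone with an alkene.

The first molecule, `O=c1[cH:6][cH:5][cH:7][cH:1]o1`, is a six-membered ring of five carbons and one oxygen. The ring oxygen is bonded to C1 on one side and to the carbonyl carbon of the ring's ester group on the other, and C6 is bonded to that same carbonyl carbon. So C1 and C6 both stand next to the ester group, C1 on its oxygen side and C6 on its carbonyl side. C7 and C5 link them along the other edge of the ring, and each of these four carbons carries one hydrogen. Written with alternating bonds, the ring has double bonds at C7-C1 and C6-C5 and a single bond at C5-C7.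

The second molecule, `[CH2:9]=[CH:8]c1c(F)c(F)c(F)c(F)c1F`, is a vinyl group on a benzene ring whose five remaining positions all carry fluorine. C8 is the vinyl carbon attached to that ring and carries one hydrogen, while C9 is the methylene end with two hydrogens.

C6-C9 forms, joining the methylene end to the carbon beside the carbonyl group. C1-C8 forms in the same step, joining the aryl-bearing carbon to the carbon beside the ring oxygen. C9-C8 drops to a single bond, as do C7-C1 and C6-C5, and C5-C7 rises to a double bond.

What is new in `O=C1O[C@H:1]2[CH:7]=[CH:5][C@@H:6]1[CH2:9][C@H:8]2c1c(F)c(F)c(F)c(F)c1F` is a six-membered carbon ring through C1, C7, C5, C6, C9 and C8. C1 and C6 are now bridgeheads, linked by the ester group, by the C5-C7 double bond, and by C8 and C9, with the pentafluorophenyl group on C8.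

In this class two molecules meet at the saddle point; level, geometries and harmonic frequencies: B3LYP-D3(BJ)/def2-SVP, gas phase; both barriers count from the separated molecules. Added here is the change in zero-point energy, the energy that a molecule's vibrations keep even at absolute zero. 15.5 kcal/mol in electronic energy, 16.8 kcal/mol with zero-point energy: a correction of +1.3 kcal/mol. Over 34 counted reactions of the class: a median of +1.5 kcal/mol, +1.3 kcal/mol to +1.7 kcal/mol for four in five. A margin of 0.2 kcal/mol around the electronic barrier plus 1.5 kcal/mol took in at least four in five of these reactions: keep it for a further reaction. For this reaction the sum is 17.0 kcal/mol, the computed barrier 16.8 kcal/mol: a gap of 0.2 kcal/mol, inside the margin.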